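`C=[C:6]=[N:5]C(C)=O.[CH4:2]`

Which bonds among C2, C6, N5 and H2 have to be made and broken in `C=[C:6]=[N:5]C(C)=O.[CH4:2]>>C=[C:6]([NH:5]C(C)=O)[CH3:2]`? The bonds that change in this step: a carbon-carbon bond forms, a hydrogen-nitrogen bond forms, a carbon-hydrogen bond breaks and a carbon-nitrogen double bond becomes a single bond; the members of its class, steps that start from two molecules, drawn from a public data set and recomputed here, share this pattern. For the class it counts which bonds change and which of them share an atom, nothing else in the molecules; no member has more than 10 non-hydrogen atoms.

What are you looking at? One partner is methane: C2 is its carbon, with four hydrogens on it, and H2 is the one that changes partner. The other partner is a ketenimine, in which a methylene end is double-bonded to C6 and C6 is double-bonded to N5. Now look at what those two reacting atoms carry. C6 has two double bonds and bears no hydrogen. N5 bears an acetyl group, joined through its carbonyl carbon, and no hydrogen. Where does the carbon of methane end up? The new bond C2-C6 forms at the central carbon of the ketenimine, and C2-H2 breaks. And where does H2 end up? On the nitrogen: N5-H2 forms, and N5-C6 drops to a single bond. At the saddle point the reacting atoms form a ring of four atoms: C2, C6, N5 and H2. You now have one molecule from two: C6 bears the new methyl group, N5 bears the former H2, and N5 has become the nitrogen of an amide.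

Electronic energies in the gas phase, barriers from the separated molecules; both levels on geometries from B3LYP-D3(BJ)/def2-SVP. Between B3LYP-D3(BJ)/def2-SVP and ωB97M-V/def2-TZVP this step's barrier moves by +2.2 kcal/mol: from 72.9 kcal/mol to 75.1 kcal/mol. In its class, 76 steps computed alike, the same change comes to +3.7 kcal/mol in the median and to between +1.5 kcal/mol and +6.8 kcal/mol in eight of ten: this step lies inside that span. What to allow for on a next step of this class computed alike: 3.1 kcal/mol around the barrier at B3LYP-D3(BJ)/def2-SVP with the class's median added, as in eight of ten or more of these steps. If nothing is added, this step's barrier at B3LYP-D3(BJ)/def2-SVP is 2.2 kcal/mol off the one at ωB97M-V/def2-TZVP; once the median is added the distance is 1.5 kcal/mol (the sum: 76.6 kcal/mol): within the allowance. The 76 steps counted include this step.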